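Three bonds carry the change in `CCC(C)(C)[C:5]#[CH:6].C[B:2](Cl)[Cl:8]>>CCC(C)(C)/[C:5](=[CH:6]/[B:2](C)Cl)[Cl:8]`: C6-B2 and C5-Cl8 form, and B2-Cl8 breaks. On the left C6-C5 is drawn as a triple bond, on the right as a double bond. C5 bears the carbon with two methyl groups and an ethyl group, and C6 bears one hydrogen. Boron keeps its methyl group and its second chlorine. As drawn, from left to right, this step is a haloboration of an alkyne, boron and the halogen adding to one side over four centres.

A sceptic wants two things settled before accepting any figure. How high is the saddle point that lies between these structures? And what does "how high" refer to, when one and the same saddle point can be quoted as several numbers, each of them correct? A figure without its terms answers neither question, so the terms come now: here the level is ωB97M-V/def2-TZVP//B3LYP-D3(BJ)/def2-SVP in the gas phase, energies are told in electronic energy and a barrier is measured from the separated molecules, save where something else is named.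

With those terms in place, the calculation finds a barrier of 10.7 kcal/mol above the separated molecules, in electronic energy at ωB97M-V/def2-TZVP//B3LYP-D3(BJ)/def2-SVP in the gas phase. This is the starting figure, and each further kind of energy has to be tested against it.

What does zero-point energy do? The step has a barrier of 11.6 kcal/mol above the separated molecules, in electronic energy with zero-point energy at ωB97M-V/def2-TZVP//B3LYP-D3(BJ)/def2-SVP in the gas phase. Going from electronic energy to electronic energy with zero-point energy at B3LYP-D3(BJ)/def2-SVP in the gas phase moves the barrier, counted from the separated molecules, by 0.9 kcal/mol: the two values count as about the same.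

And enthalpy? The same saddle point stands at a barrier of 11.0 kcal/mol above the separated molecules, in enthalpy at ωB97M-V/def2-TZVP//B3LYP-D3(BJ)/def2-SVP in the gas phase. Going from electronic energy to enthalpy at B3LYP-D3(BJ)/def2-SVP in the gas phase moves the barrier, counted from the separated molecules, by 0.3 kcal/mol: the two values count as about the same.

The next question concerns the quantity that a rate depends on. The free energy of activation is the difference in Gibbs free energy between the transition state and the separated reactants in their chosen standard state.

Treating every mode as harmonic, the calculation arrives at a barrier of 24.8 kcal/mol above the separated molecules, in free energy (harmonic, 1 atm) at ωB97M-V/def2-TZVP//B3LYP-D3(BJ)/def2-SVP in the gas phase. Going from electronic energy to free energy (harmonic, 1 atm) at B3LYP-D3(BJ)/def2-SVP in the gas phase raises the barrier, counted from the separated molecules, by 14.1 kcal/mol.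

How much hangs on the treatment of the low modes? A second treatment gives a barrier of 25.5 kcal/mol above the separated molecules, in free energy (low modes after Grimme, 1 atm) at ωB97M-V/def2-TZVP//B3LYP-D3(BJ)/def2-SVP in the gas phase. Going from electronic energy to free energy (low modes after Grimme, 1 atm) at B3LYP-D3(BJ)/def2-SVP in the gas phase raises the barrier, counted from the separated molecules, by 14.8 kcal/mol.

One choice remains open, the standard state. What becomes of each free energy when that choice is changed? The harmonic treatment now yields a barrier of 22.9 kcal/mol above the separated molecules, in free energy (harmonic, 1 M) at ωB97M-V/def2-TZVP//B3LYP-D3(BJ)/def2-SVP in the gas phase. Going from electronic energy to free energy (harmonic, 1 M) at B3LYP-D3(BJ)/def2-SVP in the gas phase raises the barrier, counted from the separated molecules, by 12.2 kcal/mol. The low-mode treatment yields a barrier of 23.6 kcal/mol above the separated molecules, in free energy (low modes after Grimme, 1 M) at ωB97M-V/def2-TZVP//B3LYP-D3(BJ)/def2-SVP in the gas phase. Going from electronic energy to free energy (low modes after Grimme, 1 M) at B3LYP-D3(BJ)/def2-SVP in the gas phase raises the barrier, counted from the separated molecules, by 12.9 kcal/mol.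

Where does the step lead, once C6-B2 and C5-Cl8 stand in the product? The step has a -12.3 kcal/mol reaction energy between the minima at the two ends of the path, in electronic energy at ωB97M-V/def2-TZVP//B3LYP-D3(BJ)/def2-SVP in the gas phase. The path shows a -14.2 kcal/mol reaction energy between the minima at the two ends of the path, in electronic energy at B3LYP-D3(BJ)/def2-SVP in the gas phase.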